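At the reactant end of the path every bond stands as drawn in the two partners, and no reacting atom has yet met its new neighbour. The reaction as drawn is `[CH:7]#[N+:8][NH-:9].Fc1ccc([CH:1]=[O:2])cc1>>Fc1ccc([C@@H:1]2[NH:9][N:8]=[CH:7][O:2]2)cc1`. The step drawn here, read from left to right, is a 1,3-dipolar cycloaddition of a nitrile imine to a carbonyl group.

The dipole is a chain of three atoms: C7, N8 and N9. C7 is a terminal carbon that bears one hydrogen and is joined to N8 by a triple bond. N8 carries the formal positive charge and has no substituent of its own. N9 carries the formal negative charge and bears one hydrogen. Hydrogen is thus the sole substituent at each end of the chain. The other partner is para-fluorobenzaldehyde. Its carbonyl carbon C1 bears one hydrogen and is bonded directly to the benzene ring, and O2 is bonded to C1 alone. The fluorine stands on the ring carbon opposite the one that bears C1, and this makes the group next to the reacting carbon a para-fluorophenyl group.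

Between the two ends of the path, each end of the chain takes one atom of the carbonyl group. C7-O2 forms, joining the terminal carbon of the chain to the carbonyl oxygen. N9-C1 forms, joining the terminal nitrogen of the chain to the carbonyl carbon. In the same step, C7-N8 drops to a double bond and O2-C1 drops to a single bond. N8-N9 is drawn as a single bond on both sides of the arrow. The drawn product is neutral, with the formal charges on N8 and N9 gone. C1, N9, N8, C7 and O2 make up the ring of the product, in which C7 and N9 each keep their hydrogen. C1 is a stereocentre in the product, drawn as one configuration, and its four neighbours are hydrogen, the para-fluorophenyl group, O2 and N9.

At the saddle point the reacting atoms form a ring of five atoms. How far have C7-O2 and N9-C1 come at that saddle point, and where does this step stand among its like?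

Energies are electronic, at B3LYP-D3(BJ)/def2-SVP in the gas phase, counted from the complex of the two partners; how far a bond has come means the share made of its change in Wiberg bond order between the path's two ends. The step has a barrier of 11.6 kcal/mol and a reaction energy of -38.8 kcal/mol. The saddle point in numbers: C7-O2 2.04 Å (bond order 0.29) and N9-C1 2.18 Å (bond order 0.31). 30%: so far, on the mean, the two forming bonds have come at the saddle point; over 54 steps of the class, computed alike, the median is 26%, and the middle eight tenths run from 25% to 29%: this step lies at the upper edge of that span, within a point of its end. Cut in two at their median reaction energy, -42.9 kcal/mol, these steps stand so: the more downhill half has its saddle points at a median of 26%, the other half at 27%: within a point of each other: in this class the two halves do not part; this step is of the less downhill half. Its class beside two others computed alike, in the order of their median reaction energies; each gives that median and the median of how far the bonds have come at the saddle points: this step's own class, 54 steps: -42.9 kcal/mol, 26%; 180 steps of the kind a 4 pi electrocyclic ring closure of a pentadienyl cation: -21.1 kcal/mol, 29%; 146 steps of the kind a 1,3-silyl shift of an allylsilane: +4.1 kcal/mol, 51%. Within 3 points of the median of this step's class: there lie eight of ten or more of its steps, and so much a next step of the class has to allow for.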